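`N#C[C:3]#[N+:4][O-:7].CC(=O)/[CH:2]=[CH:6]/N(C)C`

Student: When these two molecules join to make the ring, where on the path does the top of the climb lie, and do the two new bonds close as a pair or one by one?

Tutor: Start with the ring of five atoms in which the bonds change: C2, C3, N4, O7 and C6. Three of them come from `N#C[C:3]#[N+:4][O-:7]`, where C3 carries a cyano group, N4 has the formal positive charge and O7 the formal negative one. The other two come from `CC(=O)/[CH:2]=[CH:6]/N(C)C`, where C2 bears the acetyl group and C6 the dimethylamino group. In the product `CC(=O)[C@H:2]1[C:3](C#N)=[N:4][O:7][C@@H:6]1N(C)C` all five sit in one ring.

Now read off the changes. C3-C2 forms and O7-C6 forms. The triple bond C3-N4 drops to a double bond, and the double bond C2-C6 drops to a single bond. That leaves your two questions, and a third: how high is the barrier?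

We follow the reaction from the reactant end, and we need two conventions. For every statement on how far a bond has come, the bond orders are of Wiberg's kind, in the IAO basis. For the energies, the level is B3LYP-D3(BJ)/def2-SVP in the gas phase and the energies are given in electronic energy, unless something else is named; a barrier is counted from the complex of the two partners.

Look at the two gaps that have to close, carbon to carbon and oxygen to carbon, near the start of the stretch: at 2% of the stretch of the path in which the bonds change the electronic energy at B3LYP-D3(BJ)/def2-SVP in the gas phase is 8.8 kcal/mol above the complex of the two partners, with C3-C2 at 2.53 Å (bond order 0.07), O7-C6 at 2.83 Å (0.03).

Where is the top? The calculation finds that the transition state comes at 20% of the stretch of the path in which the bonds change. Which of the two new bonds counts for what there? In the optimised structure, at the transition state, C3-C2 is further along than O7-C6. The height of the climb comes out as a barrier in electronic energy above the complex of the two partners at B3LYP-D3(BJ)/def2-SVP in the gas phase that comes to 12.1 kcal/mol. On the same geometry, the second method gives a barrier in electronic energy above the complex of the two partners at ωB97M-V/def2-TZVP//B3LYP-D3(BJ)/def2-SVP in the gas phase that comes to 14.5 kcal/mol.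

Go on past the top and keep your eye on the same two distances, and on the energy relative to the complex. Around the middle of the stretch, at 49% of the stretch of the path in which the bonds change the electronic energy at B3LYP-D3(BJ)/def2-SVP in the gas phase is 0.9 kcal/mol below the complex of the two partners, with C3-C2 at 1.71 Å (bond order 0.79), O7-C6 at 2.43 Å (0.25).

Set the two bond orders of that point beside those of the point near the start and you can judge for yourself what each contact has done in between. Is there a resting place on the way, an intermediate with one bond made and the other still open? Computed, the path runs in one stage.

That leaves the sequence of the two closures within this single passage, your second question. Each bond has its own midpoint: C3-C2 is half changed at 32% of the stretch of the path in which the bonds change, while O7-C6 is half changed at 72% of that stretch. As for the sequence, along the path O7-C6 lags behind C3-C2.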